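`CC[S@@:4](=O)[O:7][CH2:1][C:9]#[C:8]COC`

Start with what surrounds the reacting atoms. S4 carries an ethyl group, an oxo oxygen and O7, and O7 links the sulfur to the methylene carbon C1. C1 sits on the alkyne carbon C9, and the other alkyne carbon, C8, carries a methoxymethyl group. The reaction as drawn: `CC[S@@:4](=O)[O:7][CH2:1][C:9]#[C:8]COC>>CC[S:4](=O)(=[O:7])[C:8](COC)=[C:9]=[CH2:1]`.

The step drawn here, read from left to right, is a [2,3] rearrangement of a propargyl sulfinate to an allenyl sulfone.

S4 has a drawn configuration in the reactant and no stereo mark in the product. C8-S4 forms, which joins the sulfur to the alkyne carbon that holds the methoxymethyl group. C1-O7 breaks, which takes the methylene carbon off the oxygen. O7-S4 rises to a double bond, C9-C1 rises to a double bond, and C8-C9 goes from triple to double. At the saddle point the reacting atoms S4, O7, C1, C9 and C8 form a ring of five atoms. New in the product are a second oxo oxygen on S4, now a sulfone sulfur bonded to C8, and an allene unit with C9 at its centre and C1 as its methylene end.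

Electronic energies in the gas phase, barriers from the reactant at its lowest located minimum; both levels on geometries from B3LYP-D3(BJ)/def2-SVP. At B3LYP-D3(BJ)/def2-SVP this step's barrier is 29.4 kcal/mol, at ωB97M-V/def2-TZVP 23.4 kcal/mol: a move by -6.0 kcal/mol. The 85 steps of its class computed alike show -4.6 kcal/mol in the median for that change, eight of ten between -6.4 kcal/mol and +0.5 kcal/mol: this step lies inside that span. The allowance is larger than the size of the class's median move, -4.6 kcal/mol, and carries more weight; for a next step computed alike, put the ωB97M-V/def2-TZVP barrier at the B3LYP-D3(BJ)/def2-SVP barrier plus the class's median, allowance 5.1 kcal/mol: the sum lay that near in eight of ten or more of the steps counted. Left as they are, this step's two barriers are 6.0 kcal/mol apart; the sum comes to 24.8 kcal/mol with the median, 1.4 kcal/mol away: within the allowance. This step is one of the 85 steps counted.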